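Let us start with what is drawn on the board. The dipole `[CH:3]#[N+:6][O-:7]` is three atoms in a row: C3, which carries a hydrogen, then N6 with a formal positive charge, then O7 with a formal negative charge. The partner `O=C1CCC[CH:5]=[C:4]1F` is a six-membered ring with a ketone in it. C4 sits directly next to the carbonyl carbon and bears the fluorine, and it has no hydrogen. C5 is the other alkene carbon; it bears one hydrogen and is joined to a ring methylene.

Now the fork. The dipole can lie on the alkene in two orientations. On path 1, C3-C5 forms and O7-C4 forms, which gives `O=C1CCC[C@@H:5]2[CH:3]=[N:6][O:7][C@:4]12F`, with oxygen and fluorine on one and the same carbon. On path 2, C3-C4 forms and O7-C5 forms, which gives `O=C1CCC[C@H:5]2[O:7][N:6]=[CH:3][C@@:4]12F`, and here the fluorinated carbon receives the dipole carbon. In both orientations the reacting atoms form a ring of five atoms at the transition state, and in both products the new ring is fused to the old one.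

What would one say from the structures alone? The forecaster reasoned that the carbonyl group polarises the alkene and that C5 should be the better electronic match for the carbon end of the dipole. It reasoned that C4 would be the less accessible carbon, since the carbonyl group, the fluorine and a ring carbon surround it. The forecaster argued that a carbon carrying both fluorine and oxygen should be stabilised, and that part of this should already be felt as O7-C4 develops. The forecaster expected that path 1 would have the lower barrier.

Before we write any energy on the board, the convention: barriers are counted from the separated molecules; unless something else is named they are given in electronic energy, in the gas phase, at ωB97M-V/def2-TZVP//B3LYP-D3(BJ)/def2-SVP. On the question of the two barriers, the blind forecast that path 1 would have the lower barrier does not hold: the barrier in electronic energy above the separated molecules at ωB97M-V/def2-TZVP//B3LYP-D3(BJ)/def2-SVP in the gas phase on path 1, 14.6 kcal/mol, and that on path 2, 14.2 kcal/mol, are about the same. For the gap itself, the barrier in electronic energy above the separated molecules at ωB97M-V/def2-TZVP//B3LYP-D3(BJ)/def2-SVP in the gas phase of path 2 and that of path 1 lie 0.4 kcal/mol apart, which counts as about the same. We write beside it that path 2 and path 1 lie too close to name a winner.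

Next we ask what the two saddle points look like. The optimised structure on path 1 has lengths of 2.13 Å for C3-C5 and 2.50 Å for O7-C4 at the transition state of path 1. On path 2 we find lengths of 2.16 Å for C3-C4 and 2.27 Å for O7-C5 at the transition state of path 2. How far have these bonds come? One definition is needed here: by bond order is meant the Wiberg bond order in the IAO basis, at B3LYP-D3(BJ)/def2-SVP. By that count, the two forming bonds have made 25% of their change in bond order on average at the transition state of path 1, and the two forming bonds have made 30% of their change in bond order on average at the transition state of path 2. As to the position along the path, the transition state is early in both paths.

Then the balance between the two new bonds within each transition state. In the calculation, at the transition state of path 1, O7-C4 is less advanced than C3-C5. Setting the paths side by side, the synchronicity at the transition state of path 2, 0.94, is larger than that at the transition state of path 1, 0.63.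

What lies beyond the saddle points? For the two fused products, the reaction energy in electronic energy between the separate, relaxed molecules of the two sides at ωB97M-V/def2-TZVP//B3LYP-D3(BJ)/def2-SVP in the gas phase on path 2, -44.4 kcal/mol, is higher than that on path 1, -50.8 kcal/mol.

One more line for the board, the barriers at the level of the geometries themselves: the barrier in electronic energy above the separated molecules at B3LYP-D3(BJ)/def2-SVP in the gas phase on path 2, 10.7 kcal/mol, is higher than that on path 1, 9.2 kcal/mol.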